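`N#Cc1cccc([C@@H:2]2[CH:8]=[CH:6][O:3]2)c1`

Which bonds at O3, C2, C6 and C8 have to be made and broken in `N#Cc1cccc([C@@H:2]2[CH:8]=[CH:6][O:3]2)c1>>N#Cc1cccc(/[CH:2]=[CH:8]/[CH:6]=[O:3])c1`, and what are the molecules on its two sides? The step drawn here, read from left to right, is a four-electron ring opening of a 2H-oxete.

O3-C2 breaks and is gone on the product side. O3-C6 rises to a double bond, C8-C2 rises to a double bond, and C6-C8 drops to a single bond. The reactant is a four-membered ring of three carbons and one oxygen, carrying one aryl substituent, a meta-cyanophenyl group. Inside this ring, O3 is bonded to C2 and to C6, and the ring's double bond joins C6 and C8. C2 is the saturated ring carbon: it bears one hydrogen and the aryl group, and it is a stereocentre as drawn. C8 and C6 bear one hydrogen each. The product is an open-chain unsaturated aldehyde, with C6 as the carbonyl carbon and O3 as the carbonyl oxygen. Its C8-C2 double bond is drawn trans, with the aryl group on C2 and the aldehyde carbon C6 on opposite sides. On this side C2 is an alkene carbon and no stereocentre.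

A reaction energy is the difference between the reactant and the product, each at its lowest located minimum; electronic energies in the gas phase are used throughout; only the level of the energy changes: the geometries are those of B3LYP-D3(BJ)/def2-SVP. At B3LYP-D3(BJ)/def2-SVP this step's reaction energy is -33.0 kcal/mol; at B3LYP-D3(BJ)/def2-TZVP it is -34.4 kcal/mol: a shift of -1.4 kcal/mol. Among the 319 steps counted for this class, the median shift is -0.9 kcal/mol and eight of ten fall between -1.8 kcal/mol and -0.1 kcal/mol; this step, one of those counted, lies inside that span. Given a further step of the class, the class's rule gives its reaction energy at B3LYP-D3(BJ)/def2-TZVP as the one at B3LYP-D3(BJ)/def2-SVP less 0.9 kcal/mol, with a margin of 0.9 kcal/mol, as far as that span reaches from the median; the margin tells how well the one level can stand in for the other in this class, not how accurate either is. Applied to this step, the rule turns -33.0 kcal/mol into -33.9 kcal/mol (less 0.9 kcal/mol); at B3LYP-D3(BJ)/def2-TZVP the calculation gives -34.4 kcal/mol, 0.5 kcal/mol away, inside the margin.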